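Student: Given only this reaction, `O[c:9]1[cH:6][cH:4]cc2n(cc(C(C3=C(C(OC3)=O)O)=O)c21)Cc1cc(C)cc(c1)C.[CH3:7]>>Cc1cc(cc(c1)Cn1cc(C(C2COC(=O)C=2O)=O)c2=[C:9](O)[C@H:6]([CH:4]C=c21)[CH3:7])C`, what can one work out about the climb and the transition state?

Tutor: Let us begin with a forecaster who was shown the structures and the bonds that change, and who was shown no number from the calculation. Here is what the drawing offers. C7 is the carbon of the methyl radical. C6 is a ring carbon of the substrate, bonded to C4 and C9 and carrying one hydrogen. C9 carries the hydroxyl group. The six-membered ring is fused to a five-membered ring that holds the nitrogen. The one bond drawn as forming is C6-C7, and in the product C6 carries the methyl group as well as its hydrogen.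

As drawn, the step is an addition of a small carbon radical to a carbon of a six-membered aromatic ring.

The forecaster reasoned that the methyl radical was nearly neutral, so polar effects should be small. The forecaster expected the unpaired electron of the product to spread over C4, C9 and the ring-fusion carbon bearing the nitrogen. The spin should then reach the hydroxyl oxygen on C9 and the ring nitrogen, both lone-pair donors. The fused five-membered ring and its acyl substituent should add further delocalisation. The forecaster reasoned that the stabilisation would come mainly from this spreading of spin. It expected this to lower the barrier through a more exothermic addition. The forecaster reasoned from methyl addition to plain benzene and expected a barrier below that one. The forecaster also expected the C6-C7 distance at the saddle point to be slightly longer than for benzene, because it expected a more exothermic addition.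

Now to the calculation. Before any energy comes in, note that gas-phase electronic energy is meant, counted from the separate molecules. A neural network potential named OrbMol v2 produced both energies and geometries.

For the step as drawn, the calculation yields a barrier of 7.8 kcal/mol. The blind forecast of 6.5 kcal/mol for the barrier lay 1.3 kcal/mol too low. The step as a whole comes with a -18.4 kcal/mol reaction energy between the separate, relaxed molecules of both sides. The path was traced from a single starting conformer.

Next, the geometry around C6. The two ring bonds at this carbon enter with C6-C4 of length 1.40 Å at the path's start and a C9-C6 distance of 1.39 Å at the reactant end of the path. The same pair shows C6-C4 at 1.42 Å at the transition state and a C9-C6 distance of 1.41 Å in the transition structure. The pair then has C6-C4 of length 1.50 Å in the path's last minimum and a C9-C6 distance of 1.50 Å at the product end of the path. That leaves the new bond, with a C6-C7 distance of 1.54 Å at the end of the path and a C6-C7 distance of 2.21 Å in the transition state. The forecast of 2.33 Å for C6-C7 was 0.12 Å too long. The potential mimics ωB97M-V with def2-TZVPD. To agree with DFT on steps of this kind, the energy of the separated reactants was raised by four tenths of a kcal/mol.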